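What sits on the atoms that will react? The reactant holds a six-membered ring with one oxygen in it: `CC(C)C[C:4]1=[CH:3][C@@H:1](C)[O:6][C:5](=O)[CH2:9]1`. C1 carries a methyl group and a hydrogen, and it is bonded to the ring oxygen O6. O6 is bonded in turn to the carbonyl carbon C5, so the ring contains an ester group. C5 is joined to C9, a methylene group, and C9 is joined to C4. C4 carries an isobutyl group and is doubly bonded to C3. C3 has a hydrogen and is also bonded to C1.

Which bonds does the drawn reaction touch? The step as drawn is `CC(C)C[C:4]1=[CH:3][C@@H:1](C)[O:6][C:5](=O)[CH2:9]1>>CC(C)C[C:4](/[CH:3]=[CH:1]/C)=[CH2:9].O=[C:5]=[O:6]`. As drawn, from left to right, this step is a retro-hetero-Diels-Alder loss of carbon dioxide from a 3,6-dihydro-2-pyranone to a diene. Two bonds break, C9-C5 and C1-O6. C9-C4 rises to a double bond and C3-C1 rises to a double bond, while C4-C3 drops to a single bond. O6-C5 rises to a double bond. On the right stand the diene, with the isobutyl group on C4, a methylene end at C9 and a methyl group on C1, and carbon dioxide, which holds C5, O6 and the carbonyl oxygen.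

What could one expect from these structures alone? The forecaster reasoned that the electrons would move around the ring in a single cycle. That should give one concerted transition state and no intermediate. The forecaster judged C1-O6 to be the weaker of the two breaking bonds. It reasoned that the oxygen lone pairs and the allylic position of C1 would help its cleavage. It expected C9-C5 to lag behind. The forecaster expected the reaction to be moderately uphill in electronic energy, so the transition state should lie late, with the ring largely opened. The forecaster guessed a figure for the barrier from the class of the step.

What does the path itself look like? The level is B3LYP-D3(BJ)/def2-SVP in the gas phase and the energies are given in electronic energy, unless something else is named; a barrier is counted from the minimum at the reactant end of the path. Bond orders are Wiberg bond orders in the IAO basis. On the climb from the reactant end, the place to look is the pair of breaking bonds. At 25% of the stretch of the path in which the bonds change the electronic energy at B3LYP-D3(BJ)/def2-SVP in the gas phase is 26.4 kcal/mol above the minimum at the reactant end of the path, with C9-C5 at 1.56 Å (bond order 0.89), C1-O6 at 1.91 Å (0.61).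

Where does the transition state stand along the stretch in which the bonds change? The transition state lies at 53% of the stretch of the path in which the bonds change. The blind forecast that the transition state would be late does not hold: judged by how far the bond changes have come, the transition state is central.

How high does the path go there? The calculation gives a barrier of 34.0 kcal/mol in electronic energy above the minimum at the reactant end of the path at B3LYP-D3(BJ)/def2-SVP in the gas phase. Beside it stands a barrier of 39.5 kcal/mol in electronic energy above the minimum at the reactant end of the path at ωB97M-V/def2-TZVP//B3LYP-D3(BJ)/def2-SVP in the gas phase. The blind forecast of 42.0 kcal/mol for the barrier in electronic energy above the minimum at the reactant end of the path at B3LYP-D3(BJ)/def2-SVP in the gas phase lies 8.0 kcal/mol over the calculated value.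

Do the two breaking bonds change together or one after the other? Each bond has its own midpoint on the path. C1-O6 is half changed at 38% of the stretch of the path in which the bonds change, while C9-C5 is half changed at 64% of that stretch. At the transition state itself, the two lengths and bond orders are there to compare. At 53% of the stretch of the path in which the bonds change the electronic energy at B3LYP-D3(BJ)/def2-SVP in the gas phase is 34.0 kcal/mol above the minimum at the reactant end of the path, with C9-C5 at 1.73 Å (bond order 0.66), C1-O6 at 2.25 Å (0.24). At the transition state, C9-C5 is less advanced than C1-O6. The blind forecast that C1-O6 would change before C9-C5 along the path holds: along the path C9-C5 lags behind C1-O6.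

How many stages does the path hold? The forecast that the path would run in one stage holds: the path runs in one stage.

What is left of the two breaking bonds beyond the transition state? The next place to look lies near the far edge of the stretch in which the bonds change. At 98% of the stretch of the path in which the bonds change the electronic energy at B3LYP-D3(BJ)/def2-SVP in the gas phase is 18.3 kcal/mol above the minimum at the reactant end of the path, with C9-C5 at 2.37 Å (bond order 0.09), C1-O6 at 2.53 Å (0.02). At 98% of that stretch the path is not yet at its end: the energy there lies 15.4 kcal/mol above the minimum at the product end of the path. The step as a whole has a reaction energy of 2.9 kcal/mol in electronic energy between the minima at the two ends of the path at B3LYP-D3(BJ)/def2-SVP in the gas phase.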